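Study notes on one step: `Cc1co[c:9]([N:7]=[N+:5]=[N-:6])[n:3]1>>Cc1co[c:9]2[n:7][n:5][n:6][n:3]12`.

Bonds to account for: N3-N6 forms, the one new bond of the step; C9-N3 and N5-N7 each drop to a single bond; C9-N7 rises to a double bond. Nothing gets cut outright: every atom keeps the neighbours it had, and one link is added. N5-N6 stays on my list of bonds to watch, inside the chain of three nitrogens on the left and inside the new ring on the right. Both sides hold the same atoms.

The step drawn here, read from left to right, is an azide-tetrazole ring closure.

Now the left side properly. The molecule `Cc1co[c:9]([N:7]=[N+:5]=[N-:6])[n:3]1` is a five-membered ring of three carbons, one oxygen and one nitrogen, N3, with an azide group on C9 and a methyl group on another ring carbon. C9 sits between the ring oxygen and N3, and N7 is its third neighbour. N3 has two neighbours, both in the ring: C9 and the carbon that carries the methyl group. That carbon is joined to the ring carbon that carries a hydrogen, and this one closes back to the oxygen. The azide group is a chain: N7 on C9, N5 in the middle, N6 at the free end. As drawn, N5 has the formal plus charge and N6 the formal minus charge, and the molecule as a whole is neutral. None of C9, N3, N7, N5 or N6 carries a hydrogen.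

Right side: `Cc1co[c:9]2[n:7][n:5][n:6][n:3]12` has no formal charges. It has two five-membered rings sharing one edge. The shared edge is C9-N3. One ring is the old one, with its oxygen, its methyl group and its ring hydrogen where they were. The other ring is made of C9, N7, N5, N6 and N3. N3 now has three neighbours: C9, N6 and the methyl-bearing carbon. N6 has gone from chain end to ring member, bonded to N5 and N3. C9 keeps the ring oxygen, N3 and N7 around it.

What stands at the reacting atoms, then: the ring oxygen on C9, and on N3 the ring carbon that bears the methyl group. Where along the path does the saddle point lie for N3-N6?

A bond's progress is the share made of its change in Wiberg bond order from end to end of the path; the energies, electronic, in the gas phase, at B3LYP-D3(BJ)/def2-SVP, count from the minimum at the reactant end of the path. The barrier comes to 28.8 kcal/mol, the reaction energy to +13.8 kcal/mol. The saddle point in numbers: N3-N6 1.88 Å (bond order 0.54). At the saddle point the forming bond has come 44% of its way; its class, 382 steps computed alike, has a median of 36%, with eight of ten from 23% to 39%: this step lies over the upper end of that span. Of these steps the half with a reaction energy of +0.9 kcal/mol or under has its saddle points at a median of 25%, the other half at 38%: in this class the bonds have come less far at the saddle points of the steps with the lower reaction energies; this step is of the half with the higher reaction energies. From class to class: of the 87 classes computed alike, the third whose median reaction energies are the most downhill (-107.9 kcal/mol to -31.5 kcal/mol) has its classes' saddle points at a median of 27%, the middle third 39%, the third at the uphill end (-9.5 kcal/mol to +39.7 kcal/mol) 51%; this step's class, at +0.9 kcal/mol, is of the last third; for related steps textbooks know this direction, the more downhill the earlier the saddle point, as the Hammond postulate. A next step of this step's class has 13 points to allow for around the class's median: eight of ten or more of its steps keep within that; less far the lower that next step's reaction energy. At the more reliable ωB97M-V/def2-TZVP the median reaction energy for this step's class would be about -5 kcal/mol in place of +0.9 kcal/mol, so over half of the steps counted for it are downhill, not uphill.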